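What does the barrier of this step come to at each of two kinds of calculation, and what margin do I allow on a next step of its class?

Begin with the groups on the reacting atoms, which can be read straight off the drawing: `[H]/N=[C:7](N)\[N+:8](N)=[C-:2]\C>>[H]/N=[C:7](N)\[C:2](C)=[N:8]\N`. The class of this step gathers steps that start from one molecule, drawn from a public data set and recomputed alike, in each of which, as here, a carbon-carbon bond forms and a carbon-nitrogen bond breaks. In the steps of one class the same bonds change and the same ones share an atom; the members have at most 10 non-hydrogen atoms.

Take the reacting atoms one by one. C7 carries two nitrogen substituents besides N8: an amino group and a doubly bonded imine nitrogen with its hydrogen. N8 has three neighbours and a formal positive charge: C7, an amino group of its own, and C2, to which it is doubly bonded. C2 carries the formal negative charge and a methyl group. The reactant, `[H]/N=[C:7](N)\[N+:8](N)=[C-:2]\C`, is a neutral molecule with two opposite formal charges on the adjacent atoms N8 and C2.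

In this one step the C7-N8 bond breaks and the C7-C2 bond forms. What is new in the product, `[H]/N=[C:7](N)\[C:2](C)=[N:8]\N`, is the C7-C2 bond: C2 now bears C7, the methyl group and its double bond to N8, and it has lost its formal charge. N8 now bears its amino group and that double bond, and it is uncharged as well.

Gas phase, electronic energies, barriers from the minimum at the reactant end of the path; the geometries come from B3LYP-D3(BJ)/def2-SVP. The barrier of this step: 36.2 kcal/mol at B3LYP/def2-SVP; 36.4 kcal/mol at B3LYP-D3(BJ)/def2-SVP; the move, +0.2 kcal/mol. For that change the class's median is +0.3 kcal/mol over 155 steps computed alike; eight of ten lie between -0.3 kcal/mol and +0.8 kcal/mol; this step lies inside that span. A small median move, +0.3 kcal/mol: the allowance is what to mind; for a next step of this class computed alike, add the class's median to its barrier at B3LYP/def2-SVP and allow 0.6 kcal/mol either way for the barrier at B3LYP-D3(BJ)/def2-SVP: in the class itself that held for eight of ten or more of the steps. This step's own barriers, 36.2 kcal/mol at B3LYP/def2-SVP and 36.4 kcal/mol at B3LYP-D3(BJ)/def2-SVP, differ by 0.2 kcal/mol; with the median added the sum reads 36.5 kcal/mol and misses by 0.1 kcal/mol: within the allowance. This step is one of the 155 steps counted.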